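Reading `C[SiH:8](C)[CH2:5]/[CH:9]=[CH:2]/F>>C[SiH:8](C)[C@H:2](F)[CH:9]=[CH2:5]` from left to right, the bond to be made is Si8-C2 and the bond to be broken is Si8-C5. As drawn, from left to right, this step is a 1,3-silyl shift of an allylsilane. The reactant is a small open-chain molecule with three carbons in a row, C5, C9 and C2, a silicon at one end of the chain and a fluorine at the other. Si8 carries two methyl groups and one hydrogen, and these three stay on it from one side of the drawing to the other. Its fourth bond goes to C5, a methylene carbon. C5 is joined by a single bond to C9, and C9 is joined by a double bond to C2. C9 and C2 each bear one hydrogen, and C2 bears the fluorine as well. The double bond is drawn trans, with C5 and the fluorine on opposite sides of it. The silicon starts three bonds away from C2, on the end of the chain that carries the methylene. In this one step, Si8-C5 breaks and Si8-C2 forms, while C5-C9 rises to a double bond and C9-C2 drops to a single bond. The product has a new vinyl group, made of C9 and C5, with C5 as its terminal methylene. C2 now bears fluorine, hydrogen, silicon and C9, and it is drawn as a stereocentre. The geometries come from B3LYP-D3(BJ)/def2-SVP; the barriers, electronic energies in the gas phase, count from the reactant at its lowest located minimum. This step's barrier reads 56.0 kcal/mol at B3LYP-D3(BJ)/def2-SVP and 54.3 kcal/mol at ωB97M-V/def2-TZVP, a move by -1.7 kcal/mol. The class's own record, 135 steps computed alike: a median move of -1.4 kcal/mol, eight of ten from -2.7 kcal/mol to 0.0 kcal/mol: this step lies inside that span. The barrier at B3LYP-D3(BJ)/def2-SVP with the class's median added came within 1.4 kcal/mol of the barrier at ωB97M-V/def2-TZVP in eight of ten or more of these steps: allow for as much on a next step of the class. On this step itself 56.0 kcal/mol with the median added gives 54.6 kcal/mol, 0.3 kcal/mol from the 54.3 kcal/mol at ωB97M-V/def2-TZVP: within that allowance; with nothing added the two barriers lie 1.7 kcal/mol apart; this step is one of the 135 steps counted.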